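`N#C[C:7]1=[C:9](C#N)[C@@H:5]2[CH:1]=[CH:6][C@@:8]1(Cl)[CH2:10][CH2:11]2`

Two bonds are your business here, C8-C10 and C5-C11; read the reaction with them in view: `N#C[C:7]1=[C:9](C#N)[C@@H:5]2[CH:1]=[CH:6][C@@:8]1(Cl)[CH2:10][CH2:11]2>>N#C[c:7]1[c:8](Cl)[cH:6][cH:1][cH:5][c:9]1C#N.[CH2:11]=[CH2:10]`. The step drawn here, read from left to right, is a retro-Diels-Alder loss of an alkene from a bicyclooctadiene to an arene. What stands on the left? It is a bicycle of eight carbons: a six-membered ring of C5, C1, C6, C8, C7 and C9, bridged from C5 to C8 by the two-carbon link C10-C11. You find its two double bonds at C1-C6 and C7-C9, and C7 and C9 each bear a cyano group. And on the right? You have two molecules: a benzene ring with its chlorine and two cyano groups on three adjacent carbons, C8, C7 and C9, and ethene, built from C10 and C11. What is gone? C8-C10 breaks and C5-C11 breaks, and that cuts the bridge away from the ring as a molecule of its own. What is new? C10-C11 rises to a double bond, and the six-membered ring is now the benzene ring. Does a bond appear between atoms that were apart on the left? Look along the product side and you see that each of its bonds joins atoms already bonded in the reactant. At the reacting atoms, C8 carries the chlorine, C5 a hydrogen, and C10 and C11 two hydrogens each.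

The two reaction energies told here are taken between the separate, relaxed molecules of the two sides, as the product side's energy less the reactant side's; the level is B3LYP-D3(BJ)/def2-SVP in the gas phase, for geometries and harmonic frequencies too; the class is one in which one molecule becomes two. This step's reaction energy: 2.7 kcal/mol in electronic energy, -1.7 kcal/mol with zero-point energy; the correction is -4.4 kcal/mol. Every vibration keeps some energy even at absolute zero, its zero-point energy; two molecules made from one have fewer vibrations together than the one had. Over all 8,144 computed steps in which one molecule becomes two, whatever their class, none larger than 24 non-hydrogen atoms, the correction has a median of -3.8 kcal/mol, and four in five lie between -5.0 kcal/mol and -2.4 kcal/mol; without a class to go by, the estimate is the electronic reaction energy less 3.8 kcal/mol, give or take 1.4 kcal/mol. Set apart as this class, 149 counted steps show a median correction of -4.4 kcal/mol, with -4.9 kcal/mol to -3.6 kcal/mol for four in five; this step's own correction lies inside that range. On a further step of the class the estimate of the reaction energy with zero-point energy is its electronic reaction energy less 4.4 kcal/mol, give or take 0.8 kcal/mol, that range's farthest reach from its median; the margins told here describe the correction's spread, not the reaction energy's accuracy. Worked on this step, the rule by the count of molecules gives -1.1 kcal/mol; computed: -1.7 kcal/mol; 0.6 kcal/mol apart, inside the count's margin of 1.4 kcal/mol. With the class's median, 2.7 kcal/mol less 4.4 kcal/mol, the estimate for this step, -1.7 kcal/mol, meets the computed value to the tenth; the nearer estimate is the class's.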